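At the reactant end of the path stand two molecules with no bond between them. One is the azide `COC(=O)[N:6]=[N+:5]=[N-:4]`, the other the alkyne `c1cncc(C[C:2]#[CH:8])c1`. In the azide a chain of three nitrogen atoms runs from N6 through N5 to N4. N6 carries the ester group, N5 bears a formal positive charge and N4, at the open end of the chain, a formal negative charge. In the alkyne, C2 and C8 are joined by a triple bond. C8 carries a hydrogen atom, and C2 carries a methylene group that links it to a six-membered ring with one ring nitrogen. The reaction as drawn is `COC(=O)[N:6]=[N+:5]=[N-:4].c1cncc(C[C:2]#[CH:8])c1>>COC(=O)[n:6]1[n:5][n:4][cH:8][c:2]1Cc1cccnc1`. The step drawn here, read from left to right, is a 1,3-dipolar cycloaddition of an azide to an alkyne. Two bonds form, N6-C2 and N4-C8. N5 stays between N4 and N6, and C2 stays joined to C8. The atoms N6, N5 and N4 of the azide and C2 and C8 of the alkyne are the ones that enter the new ring. The product `COC(=O)n1nncc1Cc1cccnc1` has a five-membered ring of three nitrogen atoms and two carbon atoms, with the ester group on one ring nitrogen and the methylene link on the neighbouring ring carbon.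

Following N6-C2 and N4-C8 along the path calls for energies and bond orders. The setting, unless another is named: electronic energy, B3LYP-D3(BJ)/def2-SVP, the gas phase, with a barrier measured from the complex of the two partners. The charges are IAO charges and the bond orders are of Wiberg's kind, in the IAO basis. For the pairs N6 with C2 and N4 with C8, at 3% of the stretch of the path in which the bonds change, the electronic energy at B3LYP-D3(BJ)/def2-SVP in the gas phase is 13.6 kcal/mol above the complex of the two partners, with N6-C2 at 2.50 Å (bond order 0.07), N4-C8 at 2.48 Å (0.08).

Where does the transition state lie? The transition state is reached at 30% of the stretch of the path in which the bonds change. How high does the path stand at that point? The climb comes out as a barrier of 19.5 kcal/mol above the complex of the two partners, in electronic energy at B3LYP-D3(BJ)/def2-SVP in the gas phase. Beside it, the calculation gives a barrier of 24.3 kcal/mol above the complex of the two partners, in electronic energy at ωB97M-V/def2-TZVP//B3LYP-D3(BJ)/def2-SVP in the gas phase. How far have the two forming bonds come at the transition state? Early or late is judged here by the bond orders: on average the two forming bonds have come 23% of their way at the transition state (early under 40%, late over 60%), which makes it early; the place on the way, in per cent of the stretch, is a second measure. Along the path the bonds change in one stage.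

Back at the same pairs, N6 with C2 and N4 with C8, at 76% of the stretch of the path in which the bonds change, the electronic energy at B3LYP-D3(BJ)/def2-SVP in the gas phase is 16.7 kcal/mol below the complex of the two partners, with N6-C2 at 1.83 Å (bond order 0.80), N4-C8 at 1.50 Å (1.07). The path goes on beyond the point at 76% of that stretch: the energy there is still 44.1 kcal/mol above the minimum at the product end of the path. For the whole step, the calculation finds a reaction energy that comes to -60.8 kcal/mol between the minima at the two ends of the path, in electronic energy at B3LYP-D3(BJ)/def2-SVP in the gas phase.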